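I need two new bonds in `CC[c:2]1o[cH:4][cH:7][cH:1]1.Clc1ccccc1[CH:6]=[O:8]>>CC[C@:2]12O[C@H:4]([CH:7]=[CH:1]1)[O:8][C@H:6]2c1ccccc1Cl`: C2-C6 and C4-O8. No bond breaks outright. C6-O8 drops to a single bond. C2-C1 drops to a single bond. C7-C4 drops to a single bond too. C1-C7 rises to a double bond. That leaves one carbon-carbon double bond in the old five-membered ring. C2 keeps its ethyl group, and C6 keeps its chlorophenyl ring. C2 and C4 stay joined through the ring oxygen.

The step drawn here, read from left to right, is a hetero-Diels-Alder reaction of a diene with a heterodienophile.

Now I fix the geometry. The saddle point and the minima on both sides were optimised at B3LYP-D3(BJ)/def2-SVP. Every other level I use is a single point on those geometries. At the saddle point the reacting atoms form a ring of six atoms, and the transition state is exo.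

I have three questions. How high is the saddle point at the geometry's own level? What does the reaction energy come to? How far do both numbers differ from level to level?

I need a convention for the energies. Unless the sentence names something else, read every energy as electronic energy at B3LYP-D3(BJ)/def2-SVP in the gas phase and every barrier as measured from the separated molecules. I begin at home, where the calculation finds a 21.4 kcal/mol barrier in electronic energy above the separated molecules at B3LYP-D3(BJ)/def2-SVP in the gas phase. Beside the barrier I write down a reaction energy of 5.6 kcal/mol in electronic energy between the separate, relaxed molecules of the two sides at B3LYP-D3(BJ)/def2-SVP in the gas phase.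

Next I remove one term and keep everything else. With the dispersion term left out, I have a 31.6 kcal/mol barrier in electronic energy above the separated molecules at B3LYP/def2-SVP//B3LYP-D3(BJ)/def2-SVP in the gas phase. The two sides of the step stand apart by a reaction energy of 15.8 kcal/mol in electronic energy between the separate, relaxed molecules of the two sides at B3LYP/def2-SVP//B3LYP-D3(BJ)/def2-SVP in the gas phase. At B3LYP-D3(BJ)/def2-SVP, in electronic energy, the D3(BJ) dispersion term lowers the barrier, counted from the separated molecules, by 10.2 kcal/mol.

I move on to a second functional, on the same basis set. Here the saddle point comes out with a 17.3 kcal/mol barrier in electronic energy above the separated molecules at PBE0-D3(BJ)/def2-SVP//B3LYP-D3(BJ)/def2-SVP in the gas phase. I note the other end of the step as well, with a reaction energy of -2.1 kcal/mol in electronic energy between the separate, relaxed molecules of the two sides at PBE0-D3(BJ)/def2-SVP//B3LYP-D3(BJ)/def2-SVP in the gas phase. Going from B3LYP-D3(BJ)/def2-SVP to PBE0-D3(BJ)/def2-SVP//B3LYP-D3(BJ)/def2-SVP, in electronic energy in the gas phase, lowers the barrier, counted from the separated molecules, by 4.1 kcal/mol.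

A third functional remains, and it comes with two basis sets. I take them one at a time. The computed saddle point carries a 23.8 kcal/mol barrier in electronic energy above the separated molecules at ωB97X-D/6-311+G(d,p)//B3LYP-D3(BJ)/def2-SVP in the gas phase. For the whole step I record a reaction energy of 3.2 kcal/mol in electronic energy between the separate, relaxed molecules of the two sides at ωB97X-D/6-311+G(d,p)//B3LYP-D3(BJ)/def2-SVP in the gas phase. Going from B3LYP-D3(BJ)/def2-SVP to ωB97X-D/6-311+G(d,p)//B3LYP-D3(BJ)/def2-SVP, in electronic energy in the gas phase, raises the barrier, counted from the separated molecules, by 2.4 kcal/mol.

Now the other basis set, with the same functional. This single point yields a 25.8 kcal/mol barrier in electronic energy above the separated molecules at ωB97X-D/def2-TZVP//B3LYP-D3(BJ)/def2-SVP in the gas phase. The step as a whole has a reaction energy of 5.0 kcal/mol in electronic energy between the separate, relaxed molecules of the two sides at ωB97X-D/def2-TZVP//B3LYP-D3(BJ)/def2-SVP in the gas phase. Going from B3LYP-D3(BJ)/def2-SVP to ωB97X-D/def2-TZVP//B3LYP-D3(BJ)/def2-SVP, in electronic energy in the gas phase, raises the barrier, counted from the separated molecules, by 4.4 kcal/mol.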